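The question: in which two orientations can `[N-:3]=[N+:2]=[O:5]` add across the double bond of `C[C:9](C)=[CH:6]C1CCC1`, how far has each new bond come at each transition state, how high is each barrier, and can one orientation be named over the other?

The bonds change in a ring of five atoms: N3, N2 and O5 of the three-atom chain, with C6 and C9 of the double bond. N2 stands in the middle of the chain and carries the formal positive charge, N3 at one end carries the formal negative charge, and O5 sits at the other end. C9 bears two methyl groups; C6 bears one hydrogen and the four-membered carbon ring. Each end of the chain must bond to one carbon of the double bond, and that leaves exactly two pairings.

On the methyl-bearing carbon at oxygen path, `[N-:3]=[N+:2]=[O:5].C[C:9](C)=[CH:6]C1CCC1>>C[C:9]1(C)[O:5][N:2]=[N:3][C@H:6]1C1CCC1`, O5-C9 forms and N3-C6 forms, and the product is `CC1(C)ON=N[C@H]1C1CCC1`. On the methyl-bearing carbon at nitrogen path, `[N-:3]=[N+:2]=[O:5].C[C:9](C)=[CH:6]C1CCC1>>C[C:9]1(C)[N:3]=[N:2][O:5][C@@H:6]1C1CCC1`, the partners are crossed: O5-C6 forms and N3-C9 forms, and the product is `C[C:9]1(C)[N:3]=[N:2][O:5][C@@H:6]1C1CCC1`. In either path O5-N2 drops to a single bond and C9-C6 drops to a single bond. Each product is a five-membered ring with O5 bonded to N2 and N2 double-bonded to N3. In the one, the carbon with the two methyl groups is joined to oxygen; in the other, it is joined to nitrogen.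

Three things stay open. How far has each new bond come at its transition state? How high is each barrier? And what, if anything, sets the two transition states apart?

Progress is counted in bond order, and bond orders are Wiberg bond orders in the IAO basis, at B3LYP-D3(BJ)/def2-SVP. For the pairing of O5 with C9 and N3 with C6, O5-C9 has made 32% of its change in bond order at the transition state of the methyl-bearing carbon at oxygen path, and N3-C6 has made 44% of its change in bond order. For the crossed pairing of O5 with C6 and N3 with C9, O5-C6 has made 34% of its change in bond order at the transition state of the methyl-bearing carbon at nitrogen path, and N3-C9 has made 44% of its change in bond order. As for where each transition state stands on its path, the transition state is early in both paths.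

Next come the energies. Unless something else is named, barriers are counted from the separated molecules and given in electronic energy, in the gas phase, at ωB97M-V/def2-TZVP//B3LYP-D3(BJ)/def2-SVP. The height of each transition state is now the question, and in the calculation the barrier in electronic energy above the separated molecules at ωB97M-V/def2-TZVP//B3LYP-D3(BJ)/def2-SVP in the gas phase on the methyl-bearing carbon at nitrogen path, 28.0 kcal/mol, and that on the methyl-bearing carbon at oxygen path, 27.1 kcal/mol, are about the same. Taken as one gap, the barrier in electronic energy above the separated molecules at ωB97M-V/def2-TZVP//B3LYP-D3(BJ)/def2-SVP in the gas phase of the methyl-bearing carbon at oxygen path and that of the methyl-bearing carbon at nitrogen path lie 0.9 kcal/mol apart, which counts as about the same. On the choice between the two orientations, the methyl-bearing carbon at oxygen path and the methyl-bearing carbon at nitrogen path lie too close to name a winner.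

What of the transition states themselves? Side by side, the two paths are about the same in the mean share of their change in bond order that the two forming bonds have made and the synchronicity, all at the transition state. The difference that remains in the drawings is which carbon stands on oxygen and which on nitrogen. The energy of the two rings comes next: the reaction energy in electronic energy between the separate, relaxed molecules of the two sides at ωB97M-V/def2-TZVP//B3LYP-D3(BJ)/def2-SVP in the gas phase on the methyl-bearing carbon at nitrogen path, -15.5 kcal/mol, and that on the methyl-bearing carbon at oxygen path, -15.5 kcal/mol, are about the same. One other pair of barriers remains, and in it the barrier in electronic energy above the separated molecules at B3LYP-D3(BJ)/def2-SVP in the gas phase on the methyl-bearing carbon at nitrogen path, 22.5 kcal/mol, and that on the methyl-bearing carbon at oxygen path, 21.6 kcal/mol, are about the same.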